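`Br[c:2]1[n:7][n:4][cH:8][n:3][n:1]1.CO[C:6]#[CH:10]>>CO[C:6]1=[CH:10][C@:2]2(Br)[N:7]=[N:4][C@H:8]1[N:3]=[N:1]2`

`FC(F)(F)c1cccc(-[c:2]2[n:7][n:4][cH:8][n:3][n:1]2)c1.CO[C:6]#[CH:10]>>CO[C:6]1=[CH:10][C@:2]2(c3cccc(C(F)(F)F)c3)[N:7]=[N:4][C@H:8]1[N:3]=[N:1]2`

The pair shown is made of two reactions of a single class: each time, from left to right as drawn, a Diels-Alder reaction of an azine with an alkyne.

One group separates these two reactions: the bromo member has a bromine atom on C2, and the 3-(trifluoromethyl)phenyl member has a benzene ring there, joined through one ring carbon and bearing a trifluoromethyl group meta to that link. The left-hand side of each reaction is two molecules. One is a tetrazine, a six-membered ring of four nitrogen atoms and two carbon atoms. The other is an alkyne with a methoxy group at one end and a hydrogen at the other. In the labels, the ring carbons are C2 and C8, with hydrogen on C8, and the alkyne carbons are C6, which bears the methoxy group, and C10. The right-hand side is one bicyclic molecule. Reading the two sides against each other, two bonds form: C2-C10 and C8-C6. No atom leaves, and no link between two atoms is gone. C10-C6 is a triple bond on the left and a double bond on the right; C2-N1, C2-N7, N3-C8 and N4-C8 each drop to a single bond; N1-N3 and N7-N4 each rise to a double bond. On the right, C2 and C8 are bridgeheads with three bridges between them, through C10-C6, N1-N3 and N7-N4. The changed group sits directly on C2 on both sides: on a ring carbon that takes a new bond on the left, and on a bridgehead on the right.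

Right-hand side less left-hand side, taken between the separate, relaxed molecules of the two sides: that is either member's reaction energy; lower means more negative or less positive, and a lower member is named only where the two differ by more than 1.0 kcal/mol; the same structures, optimised at B3LYP-D3(BJ)/def2-SVP, are used for both kinds of energy, and the harmonic frequencies come from that level; neither the level nor the medium changes: each number is a reaction energy at B3LYP-D3(BJ)/def2-SVP in the gas phase; each free energy is that of ideal gases at 1 atm and 298.15 K; two molecules end as one in both reactions: translation and rotation are given up for vibration, a loss of entropy that the free energy counts and the electronic energy does not.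

In electronic energy the bromo member shows a reaction energy of -48.3 kcal/mol, the 3-(trifluoromethyl)phenyl member one of -43.9 kcal/mol; the difference comes to 4.4 kcal/mol, and the lower value belongs to the bromo member.

Taken in free energy, the reaction energy is -31.2 kcal/mol in the bromo member's case and -28.7 kcal/mol in the 3-(trifluoromethyl)phenyl member's; the difference comes to 2.5 kcal/mol, and the lower value belongs to the bromo member.

The 3-(trifluoromethyl)phenyl member's reaction energy less the bromo member's equals the energy of an exchange on paper, in which the 3-(trifluoromethyl)phenyl member's reaction runs forwards and the bromo member's backwards.

From electronic energy to free energy, +17.1 kcal/mol is the shift of the bromo member's reaction energy and +15.2 kcal/mol that of the 3-(trifluoromethyl)phenyl member's: the difference goes from +4.4 kcal/mol to +2.5 kcal/mol, a change of 1.9 kcal/mol.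

For 100 counted pairs from 84 reactions of the class, signs aside, the median is 16.9 kcal/mol for a reaction energy's shift and 1.0 kcal/mol for a difference's change, and 1.6 kcal/mol bounds the change in eight pairs out of ten; a lower member can be named in electronic energy in 82 pairs: in free energy the same member is lower in 77, the other in none, and the call is too close in 5; this pair is one of the pairs counted for the class.

In the case of one more pair from this class, the difference in electronic energy serves as the estimate in free energy, to within 1.6 kcal/mol eight times out of ten; the lower member stays the lower in 77 of 82 pairs that can be ranked; one reaction energy alone shifts by 16.9 kcal/mol in the median, at least double the 1.0 kcal/mol of a difference; whether the harmonic treatment is right in itself, these counts do not say.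

For this pair the rule is off by 1.9 kcal/mol, a miss outside the 1.6 kcal/mol that covers eight pairs in ten; the bromo member stays the lower member, in electronic energy and in free energy.

How often such an estimate holds was counted on some computed cases of the class; for further cases it may hold less often.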